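Start with what sits on the reacting atoms in `C/[C:6](O)=[C:4](\O)[C:2](N)=[O:3]`. C6 carries a methyl group and a hydroxyl group and is drawn with a double bond to C4. C4 carries a second hydroxyl group and is joined to C2, the carbon of the amide. C2 bears the amino group and is drawn with a double bond to the oxygen O3. In the product `C[C:6]1(O)[O:3][C:2](N)=[C:4]1O` these four atoms make up a ring. C6-O3 forms, the only new bond of the step, and nothing is cut. C4-C6 drops to a single bond. C4-C2 rises to a double bond. C2-O3 drops to a single bond, so O3 ends up as the ring oxygen between C2 and C6.

What would one expect from these drawings alone? The forecaster reasoned that the electrons would move round a closed loop over the four atoms. It expected one smooth passage through one transition state, with no hidden stop on the way. The forecaster argued that the amino group and the two hydroxyl groups tie the reactant into one delocalized unit. It expected the closure to cost that stabilization and to add the penalty of a small ring, so the product should lie above the reactant. The forecaster inferred that the transition state should then look like the product, with the ring close to made. Its guess for the barrier was built on the same two costs.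

Now walk along the path. A word on conventions: unless something else is named, an energy here is an electronic energy at B3LYP-D3(BJ)/def2-SVP in the gas phase, and a barrier is counted from the minimum at the reactant end of the path. On the bookkeeping of bonds, the bond orders are of Wiberg's kind, in the IAO basis and the charges are IAO charges. The thing to watch at the reactant end is the gap between O3 and C6, and the calculation gives that at 5% of the stretch of the path in which the bonds change the electronic energy at B3LYP-D3(BJ)/def2-SVP in the gas phase is 47.0 kcal/mol above the minimum at the reactant end of the path, with C6-O3 at 2.33 Å (bond order 0.09).

Where does the top of the hill stand? According to the calculation, the transition state lies at 40% of the stretch of the path in which the bonds change. The climb to it comes out as a barrier of 53.8 kcal/mol in electronic energy above the minimum at the reactant end of the path at B3LYP-D3(BJ)/def2-SVP in the gas phase. A single-point energy on the same geometries gives a barrier of 52.2 kcal/mol in electronic energy above the minimum at the reactant end of the path at ωB97M-V/def2-TZVP//B3LYP-D3(BJ)/def2-SVP in the gas phase. On the height: the blind forecast of 42.0 kcal/mol for the barrier in electronic energy above the minimum at the reactant end of the path at B3LYP-D3(BJ)/def2-SVP in the gas phase came out 11.8 kcal/mol too low. On the place of the summit: the blind forecast that the transition state would be late does not hold: judged by how far the bond changes have come, the transition state is central.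

Next, look at the same contact at the product end of the stretch, where the ring is closing around O3. There the calculation gives that at 99% of the stretch of the path in which the bonds change the electronic energy at B3LYP-D3(BJ)/def2-SVP in the gas phase is 44.0 kcal/mol above the minimum at the reactant end of the path, with C6-O3 at 1.58 Å (bond order 0.76). On the form of the path between these points: the blind forecast that the path would run in one stage holds: the path runs in one stage.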